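`FC(F)(F)[C:5]1=[C:6](C(F)(F)F)[C@@:7]2(C3CC3)O[C@@H:8]1[CH:3]=[CH:4]2`

Which bonds change when this bridged ether splits into two molecules, and what stands on each side of the step?

Trifluoromethyl groups sit on C5 and C6, a cyclopropyl group on C7 and a hydrogen on C8 in the reaction as drawn: `FC(F)(F)[C:5]1=[C:6](C(F)(F)F)[C@@:7]2(C3CC3)O[C@@H:8]1[CH:3]=[CH:4]2>>FC(F)(F)[C:5]#[C:6]C(F)(F)F.C1CC1[c:7]1o[cH:8][cH:3][cH:4]1`.

The step drawn here, read from left to right, is a retro-Diels-Alder loss of an alkyne from a 7-oxanorbornadiene to a furan.

The left side holds one molecule, a bicycle: a ring of six carbons spanned by a bridge of one oxygen atom. The ends of that bridge are C7 and C8, the two bridgehead carbons, and the drawing gives each of them a fixed configuration. The six-membered ring has two double bonds, C5-C6 and C3-C4.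

The right side holds two molecules. The first, `FC(F)(F)[C:5]#[C:6]C(F)(F)F`, is the alkyne, and it takes C5 and C6 out of the ring as a bonded pair. The second, `[cH:3]1[cH:8]o[c:7](C2CC2)[cH:4]1`, is the furan, whose ring runs through C7, C4, C3, C8 and the oxygen. Neither C7 nor C8 is a stereocentre in the furan.

Two bonds break: C7-C6 and C8-C5. No pair of atoms that stands apart on the left is joined on the right. The new bonding lies in the bonds that remain between the same atoms. C5-C6 rises to a triple bond. C7-C4 and C3-C8 each rise to a double bond, and C4-C3 drops to a single bond.

The level is B3LYP-D3(BJ)/def2-SVP in the gas phase, for geometries and harmonic frequencies too; throughout this class one molecule becomes two; each reaction energy is the difference between the separate, relaxed molecules of the two sides: what the product side has, less what the reactant side has.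

In electronic energy the reaction energy is 24.7 kcal/mol, with zero-point energy 22.0 kcal/mol: this step's correction comes to -2.7 kcal/mol.

Zero-point energy is what vibrations hold even at absolute zero; where one molecule splits, some of its vibrations turn into translation and rotation of the two parts, which takes from the product side's zero-point energy.

Across all classes, over 8,144 computed steps in which one molecule becomes two (none larger than 24 non-hydrogen atoms), -3.8 kcal/mol is the median correction, and from -5.0 kcal/mol to -2.4 kcal/mol lie four in five; where no class is known, take 3.8 kcal/mol off the electronic reaction energy and keep a margin of 1.4 kcal/mol.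

-3.8 kcal/mol is the median correction of 242 counted steps of this one class; four in five of them lie from -4.4 kcal/mol to -3.0 kcal/mol; this step's own correction lies over that range.

For a further step of the class: take 3.8 kcal/mol off its electronic reaction energy to obtain the one with zero-point energy; margin 0.8 kcal/mol, that range's farthest reach from its median; the two margins come from how far the corrections scatter; the error of the level itself is in neither.

The coarser rule, worked on this step, gives 20.9 kcal/mol where the calculation has 22.0 kcal/mol: 1.1 kcal/mol apart, inside the coarser rule's margin of 1.4 kcal/mol.

By the class's median, 24.7 kcal/mol less 3.8 kcal/mol, the estimate for this step is 20.9 kcal/mol: a gap of 1.1 kcal/mol to the computed 22.0 kcal/mol, outside the class's margin of 0.8 kcal/mol; the two estimates are equally close.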